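`[BH3-:1][NH3+:9].CC(C)(c1ccco1)[CH:3]=[O:6]>>[BH2:1][NH2:9].CC(C)(c1ccco1)[CH2:3][OH:6]`

`[BH3-:1][NH3+:9].CC(C)(c1ccccn1)[CH:3]=[O:6]>>[BH2:1][NH2:9].CC(C)(c1ccccn1)[CH2:3][OH:6]`

One class holds both reactions shown: taken from left to right as drawn, either one is a transfer of two hydrogens from an amine borane to a carbonyl group.

In both reactions the left-hand side holds the amine borane, in which B1 bears three hydrogens and a formal negative charge and N9 bears three hydrogens and a formal positive charge, beside an aldehyde whose carbonyl group joins C3 to O6. The right-hand side of both holds an uncharged molecule with two hydrogens on B1 and two on N9, beside a primary alcohol in which C3 carries the former H1 and O6 carries the former H9. Two bonds form, H1-C3 and H9-O6. Two bonds break, B1-H1 and H9-N9. C3-O6 drops to a single bond. The one changed group is the ring: the 2-furyl member has a five-membered furan ring, joined through the carbon next to its ring oxygen, and the 2-pyridyl member has a six-membered pyridine ring, joined through the carbon next to its ring nitrogen. On both sides this ring stands on the quaternary carbon that bears two methyl groups and is bonded to C3. The group therefore sits next to C3, and its point of attachment lies two bonds from C3 and three from O6.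

Reactants and products keep the structures optimised at B3LYP-D3(BJ)/def2-SVP, where their harmonic frequencies are computed as well; a reaction energy is, for both members, the difference between the separate, relaxed molecules of the two sides, left-hand side subtracted from right-hand side; a difference of 1.0 kcal/mol or less is too close to call; above that, the lower reaction energy is the more negative or less positive one; only the kind of energy changes; level and medium stay B3LYP-D3(BJ)/def2-SVP and the gas phase; free energy is meant at 298.15 K, with each molecule as an ideal gas at 1 atm. The 2-furyl member's reaction energy in electronic energy amounts to -23.9 kcal/mol, the 2-pyridyl member's to -26.2 kcal/mol; the difference comes to 2.3 kcal/mol, and the lower value belongs to the 2-pyridyl member. For the reaction energy in free energy the calculation returns -21.2 kcal/mol for the 2-furyl member and -23.4 kcal/mol for the 2-pyridyl member, so that the 2-pyridyl member lies 2.2 kcal/mol lower. On paper, the 2-pyridyl member's reaction forwards and the 2-furyl member's backwards add up to an exchange, whose energy is the 2-pyridyl member's reaction energy less the 2-furyl member's. Between electronic energy and free energy the shifts in reaction energy are +2.7 kcal/mol for the 2-furyl member, +2.8 kcal/mol for the 2-pyridyl member; that takes the difference from -2.3 kcal/mol to -2.2 kcal/mol: a change of 0.1 kcal/mol. In this class, where 271 pairs of 249 reactions are counted, 0.4 kcal/mol is the median size of a difference's change, 2.0 kcal/mol that of a reaction energy's shift; in eight pairs out of ten the change is 0.8 kcal/mol or less; of 198 pairs with a lower member in electronic energy, that member is still the lower in free energy in 184, the other one in none, and the call is too close in 14; this pair was itself counted. On a further pair from this class, the difference in free energy can be put equal to the one in electronic energy, a rule that is off by 0.8 kcal/mol or less eight times out of ten; of the 198 ranked pairs the ranking survives in 184; for a single reaction energy the median shift is 2.0 kcal/mol, two times the difference's 0.4 kcal/mol or more; the counts compare one setting with the other and give no verdict on the harmonic treatment. Carried over unchanged, this pair's difference would be off by 0.1 kcal/mol, within the 0.8 kcal/mol allowed; and the 2-pyridyl member keeps the lower reaction energy from electronic energy to free energy.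

How often such an estimate holds was counted on some computed cases of the class; for further cases it may hold less often.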